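The fluoro member: `CC(C)[C:2]#[N+:7][O-:4].C[C:9](F)=[CH2:5]>>CC(C)[C:2]1=[N:7][O:4][C@@:9](C)(F)[CH2:5]1`

The trifluoromethyl member: `CC(C)[C:2]#[N+:7][O-:4].C[C:9](C(F)(F)F)=[CH2:5]>>CC(C)[C:2]1=[N:7][O:4][C@:9](C)(C(F)(F)F)[CH2:5]1`

Each of the two reactions drawn here, read from left to right, is a 1,3-dipolar cycloaddition of a nitrile oxide to an alkene.

One group separates the two drawings: the fluoro member has a fluorine on C9 of the alkene, and the trifluoromethyl member has a trifluoromethyl group on that same atom. The changed group therefore sits directly on a reacting atom, one that takes on a new bond. Everything else is shared. The nitrile oxide is the same molecule in both reactions: C2 bears an isopropyl group and is triple-bonded to N7, which carries a formal positive charge, and N7 is bonded to O4, which carries a formal negative charge. Each alkene has a methylene end, C5, double-bonded to C9, and C9 also bears a methyl group. Two bonds form, C2-C5 and O4-C9. No bond breaks as drawn. C5-C9 drops to a single bond, and C2-N7 is drawn as a double bond in the product. Each product is a five-membered isoxazoline ring, running C2, N7, O4, C9, C5. The isopropyl group stays on C2, while C9 becomes a ring carbon holding the methyl group and the changed group.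

A gap is called only where it is larger than 1.0 kcal/mol; both levels are asked on one set of geometries, optimised at B3LYP-D3(BJ)/def2-SVP; for either member a barrier is the height above the separated molecules; the barriers are told in electronic energy, in the gas phase.

At B3LYP-D3(BJ)/def2-SVP one finds a barrier of 9.8 kcal/mol for the fluoro member and of 7.4 kcal/mol for the trifluoromethyl member; the gap is 2.4 kcal/mol, and the lower barrier is the trifluoromethyl member's.

At B3LYP-D3(BJ)/def2-TZVP the barrier is 12.8 kcal/mol for the fluoro member and 11.0 kcal/mol for the trifluoromethyl member: the two lie 1.8 kcal/mol apart, and the trifluoromethyl member has the lower barrier.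

The change from B3LYP-D3(BJ)/def2-SVP to B3LYP-D3(BJ)/def2-TZVP moves the fluoro member's barrier by +3.0 kcal/mol and the trifluoromethyl member's by +3.6 kcal/mol; with its sign, as the trifluoromethyl member's barrier less the fluoro member's, the gap reads -2.4 kcal/mol and then -1.8 kcal/mol: a move of 0.6 kcal/mol.

Among 781 counted pairs that 884 reactions of the class form, barriers move by 2.8 kcal/mol in the median, gaps by 0.3 kcal/mol, each taken without its sign; in eight of ten pairs the gap moves by 0.7 kcal/mol at most; of the 445 pairs whose gap is called at B3LYP-D3(BJ)/def2-SVP, the order is kept at B3LYP-D3(BJ)/def2-TZVP by 378, turned round by none and too close to call for 67; this pair is one of those counted.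

For a further pair of this class, what the gap is at B3LYP-D3(BJ)/def2-SVP serves as the estimate at B3LYP-D3(BJ)/def2-TZVP, and 0.7 kcal/mol is what eight of ten keep within; against a gap's 0.3 kcal/mol, a barrier's own median move is 2.8 kcal/mol: twice as much or more; what is counted is how the change of level carries through a pair, not the error of either level.

This pair's gap moves by 0.6 kcal/mol, within the 0.7 kcal/mol that eight of ten keep; the trifluoromethyl member has the lower barrier at B3LYP-D3(BJ)/def2-SVP and at B3LYP-D3(BJ)/def2-TZVP alike: the order holds.

How often such an estimate holds was counted on some computed cases of the class; for further cases it may hold less often.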